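Notes for later, so I can redo this from the structures alone.

In `COC(=O)[N-:3][N+:2](C)=[CH2:8]`, N3 carries the ester group and the formal negative charge. Its neighbour N2 carries a methyl group and the formal positive charge, and N2 is double-bonded to C8, a methylene end. So N3, N2 and C8 make a chain of three atoms, with the charges on the two nitrogens. In `N#CC[C:5]#[CH:9]`, C9 is the alkyne end with its one hydrogen, and C5 is the inner alkyne carbon, which carries the cyanomethyl group. The product as drawn is `COC(=O)[N:3]1[N:2](C)[CH2:8][CH:9]=[C:5]1CC#N`.

As drawn, from left to right, this step is a 1,3-dipolar cycloaddition of an azomethine imine to an alkyne.

Two bonds form, C8-C9 and N3-C5. C8-N2 drops to a single bond. C9-C5 is drawn triple in the alkyne and double in the product. The ester group stays on N3, the methyl group on N2 and the cyanomethyl group on C5. C8 keeps its two hydrogens and C9 keeps its one. The ring of the product has five members. Going round it from the ester-bearing nitrogen: N3, N2, C8, C9, C5, and back to N3. The cyano group and the ester carbonyl stand outside the ring. In the product neither nitrogen carries a formal charge.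

For the numbers, two conventions. Unless something else is named, barriers are counted from the complex of the two partners and given in electronic energy, in the gas phase, at B3LYP-D3(BJ)/def2-SVP. Charges are IAO charges and bond orders are Wiberg bond orders in the IAO basis.

The atoms to watch along the path are C8, C9, N3 and C5. The point at 25% of the stretch of the path in which the bonds change has an electronic energy at B3LYP-D3(BJ)/def2-SVP in the gas phase of 8.5 kcal/mol above the complex of the two partners, with 2.41 Å for C8-C9 (bond order 0.18), 2.39 Å for N3-C5 (0.15).

Where does the transition state lie? The transition state comes at 34% of the stretch of the path in which the bonds change. How high is the path there? The climb there comes out as a barrier that comes to 9.4 kcal/mol in electronic energy above the complex of the two partners at B3LYP-D3(BJ)/def2-SVP in the gas phase. Beside it stands a barrier that comes to 11.8 kcal/mol in electronic energy above the complex of the two partners at ωB97M-V/def2-TZVP//B3LYP-D3(BJ)/def2-SVP in the gas phase.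

How far have the two forming bonds changed at that point? The two forming bonds have made 25% of their change in bond order at the transition state, on average: by that measure (under 40% early, over 60% late) it is early; where it lies on the way, in per cent of the stretch, is another measure. The path runs in one stage.

Then back to C8, C9, N3 and C5. The point at 96% of the stretch of the path in which the bonds change has an electronic energy at B3LYP-D3(BJ)/def2-SVP in the gas phase of 46.0 kcal/mol below the complex of the two partners, with 1.55 Å for C8-C9 (bond order 0.98), 1.58 Å for N3-C5 (0.94).

The path goes on beyond the point at 96% of that stretch: the energy there is still 15.9 kcal/mol above the minimum at the product end of the path. The step comes out with a -61.9 kcal/mol reaction energy in electronic energy between the minima at the two ends of the path at B3LYP-D3(BJ)/def2-SVP in the gas phase.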